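Trust only what is drawn, to begin with. The reaction as drawn is `Clc1ccccc1[C:2]#[N+:6][S-:9].CC(C)(C)[C:7]#[CH:3]>>CC(C)(C)[c:7]1[c:2](-c2ccccc2Cl)[n:6][s:9][cH:3]1`. On the left, C2 carries a benzene ring with a chlorine on the ring carbon adjacent to the point of attachment, and C2 is triply bonded to N6. N6 bears the formal positive charge. S9 is joined to N6 alone and bears the formal negative charge. In the alkyne, C7 carries a tert-butyl group and C3 carries the one alkyne hydrogen, which the product as drawn still shows on C3. The chlorine takes part in no bond that changes.

The step drawn here, read from left to right, is a 1,3-dipolar cycloaddition of a nitrile sulfide to an alkyne.

Two bonds form: C2-C7 and S9-C3. The product as drawn holds a five-membered ring of one sulfur, one nitrogen and three carbons. Every atom drawn on the left is found again on the right, and nothing leaves. C2-N6 and C7-C3 are drawn as triple bonds on the left and as ring bonds on the right.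

A sceptic wants the terms settled prior to any number. Energies are given in electronic energy at B3LYP-D3(BJ)/def2-SVP in the gas phase, unless something else is named, and a barrier is counted from the complex of the two partners. The bond orders are of Wiberg's kind, in the IAO basis.

Where does the transition state lie? The transition state comes at 26% of the stretch of the path in which the bonds change. Judged by how far the bond changes have come, the transition state is early. Along the path the bonds change in one stage.

How high is the barrier, and what does a second level of theory make of it? The calculation gives a barrier of 20.2 kcal/mol in electronic energy above the complex of the two partners at B3LYP-D3(BJ)/def2-SVP in the gas phase. Beside it stands a barrier of 22.1 kcal/mol in electronic energy above the complex of the two partners at ωB97M-V/def2-TZVP//B3LYP-D3(BJ)/def2-SVP in the gas phase.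

Now the atoms themselves: how far apart are C2 and C7, and S9 and C3, on the climb? 25% into the stretch of the path in which the bonds change, the electronic energy at B3LYP-D3(BJ)/def2-SVP in the gas phase stands at 20.2 kcal/mol above the complex of the two partners; C2-C7 is 2.47 Å long (bond order 0.21), S9-C3 is 2.59 Å long (0.26).

Check the labels once again: C2 and S9 belong to one molecule, C7 and C3 to the other.

What do C2-C7 and S9-C3 measure further along, and what bond orders do they carry there? 97% into that stretch the energy stands at -50.7 kcal/mol; C2-C7 is 1.53 Å long (bond order 1.14), S9-C3 is 1.84 Å long (1.12). The point at 97% of that stretch is not the path's end: its energy stands 15.6 kcal/mol above the minimum at the product end of the path. The step has a reaction energy in electronic energy between the minima at the two ends of the path at B3LYP-D3(BJ)/def2-SVP in the gas phase that comes to -66.3 kcal/mol. B3LYP-D3(BJ)/def2-SVP puts this step's reaction energy too high: on the same geometries ωB97M-V/def2-TZVP gives -76.0 kcal/mol.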